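How does the step `CC(C)[S@@:8](=O)[O:1][C:3](C)(C)[C:5]#[CH:2]>>CC(C)[S@:8](=O)([CH:2]=[C:5]=[C:3](C)C)=[O:1]` run, from the bonds that change to its barrier?

C2-S8 has to form and C3-O1 has to break. As drawn, from left to right, this step is a [2,3] rearrangement of a propargyl sulfinate to an allenyl sulfone. In the reactant, S8 carries the isopropyl group and a terminal oxygen, and it is joined through O1 to C3. C3 bears two methyl groups and C5, and C5 is joined by a triple bond to C2, the terminal carbon with the one hydrogen. In the product, S8 holds two terminal oxygens, the isopropyl group and C2, while C3 keeps both methyl groups at the end of an allene. Three further bonds are therefore involved. C5-C3 rises to a double bond, O1-S8 rises to a double bond, and C2-C5 is triple in the reactant and double in the product. The oxygen O1 stays in the molecule and trades its carbon partner for a second bond to sulfur.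

Here bond orders are Wiberg bond orders in the IAO basis and charges are IAO charges, at B3LYP-D3(BJ)/def2-SVP. The questions are how far each bond has come at the transition state, where charge goes, and how high the barrier stands.

The path opens with a C3-O1 distance of 1.45 Å at the reactant end of the path and closes with a C2-S8 distance of 1.81 Å at the product end of the path. The optimised saddle point has lengths of 2.39 Å for C2-S8 and 1.94 Å for C3-O1 at the transition state and a single imaginary frequency of 323i cm-1. There the reacting atoms form a ring of five atoms. Its two key bonds show a bond order of 0.27 for C2-S8 at the transition state and a bond order of 0.41 for C3-O1. Which of the two has come further? C3-O1 is further along than C2-S8 at the transition state: C2-S8 has made 36% of its change in bond order at the transition state, and C3-O1 has made 54% of its change in bond order. What of the remaining bonds in the chain? The saddle point has a bond order of 2.43 for C2-C5, a bond order of 1.30 for C5-C3 and a bond order of 0.97 for O1-S8.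

Where does this point lie between reactant and product? On average the two forming and breaking bonds stand at 45% of their change in bond order, with a synchronicity of 0.80 at the transition state. This is a central transition state, and the path runs in one stage.

Does the breaking C3-O1 bond leave its charge on carbon or on oxygen? The carbon end shows a charge of 0.23 e on C3 at the reactant end of the path and a charge of 0.21 e on C3 at the transition state. The oxygen end shows a charge of -0.58 e on O1 at the reactant end of the path and a charge of -0.75 e on O1 at the transition state. Its sulfur neighbour shows a charge of 1.20 e on S8 at the reactant end of the path and a charge of 1.43 e on S8 at the transition state.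

How high is the climb to this saddle point, and where does the step end? For the energies, unless something else is named, barriers are counted from the reactant at its lowest located minimum and given in free energy (low modes after Grimme, 1 M), in the gas phase, at ωB97M-V/def2-TZVP//B3LYP-D3(BJ)/def2-SVP. The calculation gives a barrier of 29.9 kcal/mol above the reactant at its lowest located minimum, in free energy (low modes after Grimme, 1 M) at ωB97M-V/def2-TZVP//B3LYP-D3(BJ)/def2-SVP in the gas phase. The step ends with a -13.2 kcal/mol reaction energy between the reactant and the product, each at its lowest located minimum, in free energy (low modes after Grimme, 1 M) at ωB97M-V/def2-TZVP//B3LYP-D3(BJ)/def2-SVP in the gas phase.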